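Which number is the barrier of this step, when one saddle point gets quoted with several?

Start with the ring of five atoms in which the bonds change, and read it off the reaction as drawn: `Fc1cccc([N:8]=[N+:5]=[N-:3])c1.CC(=O)N[C:7](C)=[CH2:6]>>CC(=O)N[C@:7]1(C)[N:8](c2cccc(F)c2)[N:5]=[N:3][CH2:6]1`. As drawn, from left to right, this step is a 1,3-dipolar cycloaddition of an azide to an alkene. The azide chain supplies N8, N5 and N3, and the alkene supplies C7 and C6. C7 carries the amide nitrogen and a methyl group, and C6 is the methylene end. Two bonds form: N8-C7 and N3-C6. The C7-C6 bond drops to a single bond, and so does N8-N5. The aryl group stays on N8 and becomes a substituent of the new ring.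

Three questions are open. How high does the saddle point stand above the starting complex? What happens to that height as we go from one kind of energy to the next? And where does the step end?

Here is the convention for everything below: unless something else is named, an energy here is an electronic energy at ωB97M-V/def2-TZVP on geometries from B3LYP-D3(BJ)/def2-SVP in the gas phase and a barrier is counted from the complex of the two partners. The bare electronic energy comes first, and the step has a barrier that comes to 25.7 kcal/mol above the complex of the two partners, in electronic energy at ωB97M-V/def2-TZVP//B3LYP-D3(BJ)/def2-SVP in the gas phase. Zero-point energy is the next term, and with it the step has a barrier that comes to 25.9 kcal/mol above the complex of the two partners, in electronic energy with zero-point energy at ωB97M-V/def2-TZVP//B3LYP-D3(BJ)/def2-SVP in the gas phase. Enthalpy is the next kind, and there the step has a barrier that comes to 24.9 kcal/mol above the complex of the two partners, in enthalpy at ωB97M-V/def2-TZVP//B3LYP-D3(BJ)/def2-SVP in the gas phase. Free energy brings us to a barrier that comes to 28.1 kcal/mol above the complex of the two partners, in free energy (harmonic, 1 atm) at ωB97M-V/def2-TZVP//B3LYP-D3(BJ)/def2-SVP in the gas phase.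

The treatment of low modes after Grimme places each vibration's entropy between that of a harmonic oscillator and that of a free rotor, closer to the rotor the softer the vibration, while zero-point energy and enthalpy stay harmonic. With that treatment the step has a barrier that comes to 27.1 kcal/mol above the complex of the two partners, in free energy (low modes after Grimme, 1 atm) at ωB97M-V/def2-TZVP//B3LYP-D3(BJ)/def2-SVP in the gas phase.

The standard state comes next. With harmonic modes the step has a barrier that comes to 28.1 kcal/mol above the complex of the two partners, in free energy (harmonic, 1 M) at ωB97M-V/def2-TZVP//B3LYP-D3(BJ)/def2-SVP in the gas phase. With low modes after Grimme it has a barrier that comes to 27.1 kcal/mol above the complex of the two partners, in free energy (low modes after Grimme, 1 M) at ωB97M-V/def2-TZVP//B3LYP-D3(BJ)/def2-SVP in the gas phase.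

Now to where the step leads, the closed ring of the product. The path has a reaction energy that comes to -20.7 kcal/mol between the minima at the two ends of the path, in electronic energy at ωB97M-V/def2-TZVP//B3LYP-D3(BJ)/def2-SVP in the gas phase. The same path also has a reaction energy that comes to -14.7 kcal/mol between the minima at the two ends of the path, in electronic energy at B3LYP-D3(BJ)/def2-SVP in the gas phase.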